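`c1cc[c:7]2c(c1)CN([C@H:1]2[C:4](=[O:2])[N:3]([CH3:5])[CH3:6])C(=O)c1c(O)cc(c(Cl)c1)O`

Next to the moving part stand O2 and the ring carbon C1 on C4, and the methyl carbons C5 and C6 on N3, in this molecule: `c1cc[c:7]2c(c1)CN([C@H:1]2[C:4](=[O:2])[N:3]([CH3:5])[CH3:6])C(=O)c1c(O)cc(c(Cl)c1)O`. C1 carries a hydrogen and belongs to a ring that also holds the aryl carbon C7 and an acylated ring nitrogen. That acyl group leads to a benzene ring bearing chlorine and hydroxyl groups. The bond to follow is C4-N3, which joins the carbonyl carbon to the dimethylamino nitrogen. The step is a turn around the carbon-nitrogen bond in a tertiary amide. In the starting form C6 stands on the side of O2, and in the final form C5 does. The origin of coordinates and energies is a neural network potential named OrbMol v2.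

The forecaster was given the drawing, the kind of step and a note on the starting form, and no number. It took the turn of the dimethylamino group as a simple exchange of C5 and C6, which made the end the same structure as the start and left the two level in energy, apart from small differences in how the rings and the other amide relaxed. It traced the barrier to the lost overlap between the nitrogen lone pair and the carbonyl, and it began from the figure it judged right for a simple dimethyl amide in the gas phase. C1 looked crowded, and the methyl opposite O2 seemed to press against the groups on C1 in the planar ground state, which lifted the start and slightly twisted the amide. At the saddle the methyls left the plane and this strain eased, which brought the barrier down a little. The electron-withdrawing acylated nitrogen beside C1 pushed weakly the other way by adding to the demand on the nitrogen lone pair. It also pictured N3 turning pyramidal at the saddle and giving up its partial double bond, with the C4-N3 axis growing longer.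

What does the calculation give for the energies? Energies are gas-phase electronic energy, measured from the starting minimum. The path climbs to a saddle point 14.2 kcal/mol above the start. The path started from one initial conformer. The same profile carries a barrier of 12.4 kcal/mol for the way back. Counted from the start, the final form is 1.8 kcal/mol higher. Just one of the two paths over the top was followed.

What happens along the axis and at its ends? C4-N3 comes to 1.44 Å at the top of the barrier, against 1.35 Å in the starting form and 1.36 Å in the final form. The sum of the three bond angles at N3 is 358° in the starting form, about 330° at the top of the barrier and 359° in the final form. C4-O2 is 1.22 Å in the starting form, 1.20 Å at the top of the barrier and 1.22 Å in the final form. C4-C1 is 1.53 Å at the top of the barrier, against 1.54 Å in the starting form and 1.53 Å in the final form.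

Which atoms travel with the turn? The torsion O2-C4-N3-C5 reads 60° at the top of the barrier, against about -165° in the starting form and about 5° in the final form. At the top of the barrier the dihedral angle O2-C4-N3-C6 comes to -62°; it is about -5° in the starting form and about -165° in the final form. At the top of the barrier C6 and C5 straddle the carbonyl plane and lean toward O2. The group joined through C4-C1 turns as well: the torsion N3-C4-C1-C7 runs from about 105° in the starting form to -82° at the top of the barrier and to about -85° in the final form.

OrbMol v2 approximates ωB97M-V with def2-TZVPD. The forecast can now be marked against these results, entry by entry. On the barrier the forecaster gave 14.5 kcal/mol, which is 0.3 kcal/mol too high. On end minus start the forecaster offered 0.0 kcal/mol, which is 1.8 kcal/mol too low. The guess for the axis at the transition state, 1.45 Å, came out 0.01 Å too long.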